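`C=C/[CH:5]=[N+:8](/C)[O-:9].O=C1OC[CH:2]=[CH:1]1`

Two bonds have to form, C5-C1 and O9-C2, and we read them off the board: `C=C/[CH:5]=[N+:8](/C)[O-:9].O=C1OC[CH:2]=[CH:1]1>>C=C[C@@H:5]1[N:8](C)[O:9][C@H:2]2COC(=O)[C@@H:1]12`. C5-N8 drops to a single bond, and C1-C2 drops to a single bond. C5 and O9 are the ends of the nitrone, C1 and C2 are the two alkene carbons of the other ring, so a new ring closes through C5, N8, O9, C2 and C1, with five atoms in it. As drawn, from left to right, this step is a 1,3-dipolar cycloaddition of a nitrone to an alkene. The transition state on our board is endo.

So let us ask what we mean when we say "the barrier" of this one saddle point. How high is it? What becomes of the number when we count another kind of energy, take another level, or surround the molecules with a continuum?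

We need a convention before we quote anything: what follows is electronic energy at ωB97M-V/def2-TZVP on geometries from B3LYP-D3(BJ)/def2-SVP in the gas phase, with each barrier counted from the separated molecules, wherever nothing else is named. On that footing the calculation has a barrier of 11.0 kcal/mol in electronic energy above the separated molecules at ωB97M-V/def2-TZVP//B3LYP-D3(BJ)/def2-SVP in the gas phase.

Now we go through the kinds of energy one at a time. With zero-point energy in the count, we write a barrier of 12.4 kcal/mol in electronic energy with zero-point energy above the separated molecules at ωB97M-V/def2-TZVP//B3LYP-D3(BJ)/def2-SVP in the gas phase. Enthalpy comes next, with a barrier of 11.8 kcal/mol in enthalpy above the separated molecules at ωB97M-V/def2-TZVP//B3LYP-D3(BJ)/def2-SVP in the gas phase. On the geometry's own level, the barrier, counted from the separated molecules, moves by 0.8 kcal/mol when enthalpy takes the place of electronic energy at B3LYP-D3(BJ)/def2-SVP in the gas phase: the two values count as about the same. Then we turn to free energy, and the board carries a barrier of 25.7 kcal/mol in free energy (harmonic, 1 atm) above the separated molecules at ωB97M-V/def2-TZVP//B3LYP-D3(BJ)/def2-SVP in the gas phase.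

What about the soft vibrations? The treatment of low modes after Grimme places each vibration's entropy between that of a harmonic oscillator and that of a free rotor, the softer the vibration, the closer to the rotor, while zero-point energy and enthalpy stay harmonic. With that treatment we write a barrier of 26.1 kcal/mol in free energy (low modes after Grimme, 1 atm) above the separated molecules at ωB97M-V/def2-TZVP//B3LYP-D3(BJ)/def2-SVP in the gas phase.

The standard state is the last thing we change here. The harmonic treatment now has a barrier of 23.8 kcal/mol in free energy (harmonic, 1 M) above the separated molecules at ωB97M-V/def2-TZVP//B3LYP-D3(BJ)/def2-SVP in the gas phase, and the low-mode treatment has a barrier of 24.2 kcal/mol in free energy (low modes after Grimme, 1 M) above the separated molecules at ωB97M-V/def2-TZVP//B3LYP-D3(BJ)/def2-SVP in the gas phase.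

Next we keep the geometries and go back to the bare electronic energy, changing the method alone. Level after level on the same structures (the saddle point and the minima on both sides, from B3LYP-D3(BJ)/def2-SVP), the barrier in electronic energy above the separated molecules in the gas phase reads 7.4 kcal/mol at B3LYP-D3(BJ)/def2-SVP, 13.6 kcal/mol at B3LYP-D3(BJ)/def2-TZVP, 6.3 kcal/mol at M06-2X/6-31G(d), 11.7 kcal/mol at ωB97X-D/6-311+G(d,p) and 11.0 kcal/mol at ωB97M-V/def2-TZVP. We take the shifts one by one. Set against B3LYP-D3(BJ)/def2-SVP, B3LYP-D3(BJ)/def2-TZVP//B3LYP-D3(BJ)/def2-SVP raises the barrier, counted from the separated molecules, by 6.2 kcal/mol; both barriers are in electronic energy in the gas phase. Our next pair is this one: set against B3LYP-D3(BJ)/def2-SVP, M06-2X/6-31G(d)//B3LYP-D3(BJ)/def2-SVP lowers the barrier, counted from the separated molecules, by 1.1 kcal/mol; both barriers are in electronic energy in the gas phase. The remaining pair completes the row: set against B3LYP-D3(BJ)/def2-SVP, ωB97X-D/6-311+G(d,p)//B3LYP-D3(BJ)/def2-SVP raises the barrier, counted from the separated molecules, by 4.3 kcal/mol; both barriers are in electronic energy in the gas phase.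

The continuum comes last. Going from the gas phase to a conductor-like polarizable continuum model of toluene at B3LYP-D3(BJ)/def2-SVP, in electronic energy, raises the barrier, counted from the separated molecules, by 2.4 kcal/mol, and going from the gas phase to the SMD (solvation model based on density) continuum model of toluene at B3LYP-D3(BJ)/def2-SVP, in electronic energy, raises the barrier, counted from the separated molecules, by 3.0 kcal/mol. We repeat that with the other solvent. Going from the gas phase to a conductor-like polarizable continuum model of acetonitrile at B3LYP-D3(BJ)/def2-SVP, in electronic energy, raises the barrier, counted from the separated molecules, by 4.7 kcal/mol, and going from the gas phase to the SMD (solvation model based on density) continuum model of acetonitrile at B3LYP-D3(BJ)/def2-SVP, in electronic energy, raises the barrier, counted from the separated molecules, by 4.5 kcal/mol.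

Where does the step lead? It ends in `C=C[C@H]1[C@@H]2C(=O)OC[C@@H]2ON1C`. The path closes with a reaction energy of -16.7 kcal/mol in electronic energy between the minima at the two ends of the path at ωB97M-V/def2-TZVP//B3LYP-D3(BJ)/def2-SVP in the gas phase. The same path carries a reaction energy of -8.2 kcal/mol in electronic energy between the minima at the two ends of the path at B3LYP-D3(BJ)/def2-SVP in the gas phase.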